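`NC(=O)[CH:5]=[CH2:4].N#Cc1ccc([C:2](=[O:10])[O:6][OH:1])cc1`

I begin with the groups. C5 carries the carbonyl carbon of a primary amide group. C4 is a methylene end, joined to C5 by the double bond C4-C5. In the other molecule, O1 carries H1 and is joined to O6 by a single bond. O6 sits on C2, and C2 also carries O10 as its carbonyl oxygen. C2 stands on a benzene ring with a cyano group para to it.

I write the step out: `NC(=O)[CH:5]=[CH2:4].N#Cc1ccc([C:2](=[O:10])[O:6][OH:1])cc1>>NC(=O)[C@H:5]1[CH2:4][O:1]1.N#Cc1ccc([C:2]([OH:10])=[O:6])cc1`

As drawn, from left to right, this step is an epoxidation of an alkene by a peracid (the Prilezhaev reaction).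

Now I read both sides. C4-O1 forms and C5-O1 forms. The new ring in the product has three atoms. O1-O6 breaks. O1-H1 breaks and H1-O10 forms. C4-C5 drops to a single bond. C2-O10 drops to a single bond, and O6-C2 rises to a double bond.

How high is the climb to the saddle point? And which number do I call the barrier, once the kind of energy or the level changes?

I fix the convention: the level is ωB97M-V/def2-TZVP//B3LYP-D3(BJ)/def2-SVP in the gas phase, the energies are given in electronic energy and a barrier is counted from the separated molecules, unless something else is named. On that footing the step has a barrier that comes to 23.9 kcal/mol above the separated molecules, in electronic energy at ωB97M-V/def2-TZVP//B3LYP-D3(BJ)/def2-SVP in the gas phase.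

I take the kinds of energy in turn. Zero-point energy comes next, and I write down a barrier that comes to 23.9 kcal/mol above the separated molecules, in electronic energy with zero-point energy at ωB97M-V/def2-TZVP//B3LYP-D3(BJ)/def2-SVP in the gas phase. Enthalpy gives a barrier that comes to 23.7 kcal/mol above the separated molecules, in enthalpy at ωB97M-V/def2-TZVP//B3LYP-D3(BJ)/def2-SVP in the gas phase. Then I go to free energy, where the step has a barrier that comes to 35.3 kcal/mol above the separated molecules, in free energy (harmonic, 1 atm) at ωB97M-V/def2-TZVP//B3LYP-D3(BJ)/def2-SVP in the gas phase. The other standard state gives a barrier that comes to 33.4 kcal/mol above the separated molecules, in free energy (harmonic, 1 M) at ωB97M-V/def2-TZVP//B3LYP-D3(BJ)/def2-SVP in the gas phase.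

The treatment of low modes after Grimme places each vibration's entropy between that of a harmonic oscillator and that of a free rotor, closer to the rotor the softer the vibration, while zero-point energy and enthalpy stay harmonic.

With that treatment I have a barrier that comes to 37.0 kcal/mol above the separated molecules, in free energy (low modes after Grimme, 1 atm) at ωB97M-V/def2-TZVP//B3LYP-D3(BJ)/def2-SVP in the gas phase. The other standard state then gives a barrier that comes to 35.2 kcal/mol above the separated molecules, in free energy (low modes after Grimme, 1 M) at ωB97M-V/def2-TZVP//B3LYP-D3(BJ)/def2-SVP in the gas phase.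

Now I keep the geometries and change the level. One set of structures, the saddle point and the minima on both sides as optimised at B3LYP-D3(BJ)/def2-SVP, gives a barrier in electronic energy above the separated molecules in the gas phase of 12.2 kcal/mol at B3LYP-D3(BJ)/def2-SVP, 15.6 kcal/mol at PBE0-D3(BJ)/def2-SVP, 17.2 kcal/mol at PBE0-D3(BJ)/def2-TZVP, 21.0 kcal/mol at ωB97X-D/6-311+G(d,p) and 23.9 kcal/mol at ωB97M-V/def2-TZVP. I measure each step from the geometry's own level. To begin with, going from B3LYP-D3(BJ)/def2-SVP to PBE0-D3(BJ)/def2-SVP//B3LYP-D3(BJ)/def2-SVP, in electronic energy in the gas phase, raises the barrier, counted from the separated molecules, by 3.4 kcal/mol. With the triple-zeta basis, going from B3LYP-D3(BJ)/def2-SVP to PBE0-D3(BJ)/def2-TZVP//B3LYP-D3(BJ)/def2-SVP, in electronic energy in the gas phase, raises the barrier, counted from the separated molecules, by 5.0 kcal/mol. Then, going from B3LYP-D3(BJ)/def2-SVP to ωB97X-D/6-311+G(d,p)//B3LYP-D3(BJ)/def2-SVP, in electronic energy in the gas phase, raises the barrier, counted from the separated molecules, by 8.8 kcal/mol.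

Where does the step lead?

The step has a reaction energy of -57.2 kcal/mol between the minima at the two ends of the path, in electronic energy at ωB97M-V/def2-TZVP//B3LYP-D3(BJ)/def2-SVP in the gas phase.

The path shows a reaction energy of -58.0 kcal/mol between the minima at the two ends of the path, in electronic energy at B3LYP-D3(BJ)/def2-SVP in the gas phase.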